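`CC/[C:1]([CH-:4][N+:8](C)=[CH2:9])=[C:5](\C)[CH3:10]`

Two bonds to hydrogen have to change in this step: H10-C9 forms and H10-C10 breaks, as drawn in `CC/[C:1]([CH-:4][N+:8](C)=[CH2:9])=[C:5](\C)[CH3:10]>>CC/[C:1](=[CH:4]/[N:8](C)[CH3:9])[C:5](C)=[CH2:10]`. The step drawn here, read from left to right, is a [1,6] shift of hydrogen from a methyl group, cis to the dipole on the far carbon of the vinyl group, to the methylene end of a vinyl azomethine ylide, giving an N-methyl-1-aminodiene.

The drawing carries the rest of the argument. C9 is the methylene end of the dipole, double bonded to N8, which holds the formal positive charge and also bears a methyl group. C4 holds the formal negative charge and is joined to N8 and to C1. C1 bears the ethyl group and is double bonded to C5, and C5 carries a methyl group as well as C10, the methyl carbon that holds H10. In the reactant, H10 is one of three hydrogens on C10, and C9 has two hydrogens. In the product, C10 has two hydrogens and C9 has three, which makes C9 a methyl group on N8. The hydrogen has to cross from C10 to C9, and the chain that links these two carbons runs through C5, C1, C4 and N8. Neither structure as drawn contains a ring.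

The drawn product also settles the other bonds of that chain. C10-C5 rises to a double bond, C1-C4 rises to a double bond, C5-C1 drops to a single bond and N8-C9 drops to a single bond. Both formal charges are gone from the product.

From here on, what follows is electronic energy at B3LYP-D3(BJ)/def2-SVP in the gas phase, with each barrier counted from the minimum at the reactant end of the path, wherever nothing else is named. For the bonds around H10, the bond orders are of Wiberg's kind, in the IAO basis.

Where on the path does the transition state lie? The transition state is reached at 46% of the stretch of the path in which the bonds change. How high is it? In the calculation, the climb comes out as a barrier of 4.1 kcal/mol in electronic energy above the minimum at the reactant end of the path at B3LYP-D3(BJ)/def2-SVP in the gas phase. The same transition state carries a barrier of 7.5 kcal/mol in electronic energy above the minimum at the reactant end of the path at ωB97M-V/def2-TZVP//B3LYP-D3(BJ)/def2-SVP in the gas phase.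

What do H10-C9 and H10-C10 look like at that point? 46% of the way along the stretch of the path in which the bonds change, the electronic energy at B3LYP-D3(BJ)/def2-SVP in the gas phase lies 4.1 kcal/mol above the minimum at the reactant end of the path; H10-C9 measures 1.52 Å (bond order 0.35), H10-C10 measures 1.28 Å (0.58). Is this transition state early or late? Early or late is judged here by the bond orders: on average the two forming and breaking bonds have come 35% of their way at the transition state (early under 40%, late over 60%), which makes it early; the place on the way, in per cent of the stretch, is a second measure. The path has a single stage.

The next place to look is H10 between C9 and C10. 74% of the way along the stretch of the path in which the bonds change, the electronic energy at B3LYP-D3(BJ)/def2-SVP in the gas phase lies 8.4 kcal/mol below the minimum at the reactant end of the path; H10-C9 measures 1.13 Å (bond order 0.81), H10-C10 measures 1.71 Å (0.13).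

The point at 74% of that stretch is not the path's end: its energy stands 13.0 kcal/mol above the minimum at the product end of the path. The calculation gives a reaction energy that comes to -21.4 kcal/mol in electronic energy between the minima at the two ends of the path at B3LYP-D3(BJ)/def2-SVP in the gas phase.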